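In `COC(OC)[S@@:7](=O)[O:5][CH2:4][C:1](C)=[CH2:8]>>COC(OC)[S:7](=O)([CH2:8][C:1](C)=[CH2:4])=[O:5]` I need C8-S7 to form and C4-O5 to break. That is my starting list. As drawn, from left to right, this step is a [2,3] rearrangement of an allyl sulfinate to an allyl sulfone.

Next I read the atoms one by one. S7 carries a doubly bonded oxygen, the carbon with the two methoxy groups, and O5. O5 is joined to the methylene carbon C4. C4 is joined to C1. C1 bears a methyl group and the terminal methylene carbon C8. The drawn product asks for further changes. C8-C1 drops to a single bond. C1-C4 rises to a double bond. O5-S7 rises to a double bond. I settle the geometry of the reacting core now: S7, O5, C4, C1 and C8 form a ring of five atoms at the transition state.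

So my questions are clear. How long are the two key bonds at the transition state? Which of them has come further? Does the path pass through an intermediate? Which way does charge move between O5 and S7? How high is the climb, and where does it end?

I start with distances. The optimised saddle point has lengths of 2.54 Å for C8-S7 and 2.13 Å for C4-O5 at the transition state. For reference I put down the two ends: a C4-O5 distance of 1.43 Å at the reactant end of the path and a C8-S7 distance of 1.83 Å at the product end of the path.

Distances alone leave me wanting a measure of progress. Here by bond order is meant the Wiberg bond order in the IAO basis, by charge the IAO charge, at B3LYP-D3(BJ)/def2-SVP. I take the two drawn bonds: the calculation has a bond order of 0.22 for C8-S7 at the transition state and a bond order of 0.32 for C4-O5. In percentages, C8-S7 stands at 29% of its change in bond order. Likewise, C4-O5 stands at 67% of its change in bond order. That settles my question on sequence: along the path C8-S7 lags behind C4-O5.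

I turn to the allyl carbons, and I note a bond order of 1.42 for C1-C4 at the transition state and a bond order of 1.48 for C8-C1.

Where on the path am I? On average the two forming and breaking bonds stand at 48% of their change in bond order, and this is a central transition state. What about an intermediate? The path runs in one stage.

Now the charges I asked about. At O5 I read a charge of -0.58 e on O5 at the reactant end of the path, then a charge of -0.77 e on O5 at the transition state. At S7 I read a charge of 1.09 e on S7 at the reactant end of the path, then a charge of 1.28 e on S7 at the transition state.

That leaves the energy. I fix the convention: unless something else is named, barriers are counted from the reactant at its lowest located minimum and given in electronic energy, in the gas phase, at ωB97M-V/def2-TZVP//B3LYP-D3(BJ)/def2-SVP. The calculation gives a barrier that comes to 34.9 kcal/mol in electronic energy above the reactant at its lowest located minimum at ωB97M-V/def2-TZVP//B3LYP-D3(BJ)/def2-SVP in the gas phase.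

And the end of the step? It closes with a reaction energy that comes to -11.8 kcal/mol in electronic energy between the reactant and the product, each at its lowest located minimum at ωB97M-V/def2-TZVP//B3LYP-D3(BJ)/def2-SVP in the gas phase.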